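`C[CH2:1]CN(N)[CH:5]([OH:8])[CH:7]=[O:9]`

C5 of the reactant carries the hydroxyl group O8-H8, the formyl carbon C7 with its double bond to O9, and a nitrogen that also bears an amino group. From that nitrogen a methylene leads to C1, which carries a methyl group and the hydrogen H1. The step as drawn is `C[CH2:1]CN(N)[CH:5]([OH:8])[CH:7]=[O:9]>>C[CH:1](CN(N)[CH:5]=[O:8])[CH2:7][OH:9]`. Read from the drawing, three bonds form, O9-H8, C7-H1 and C1-C7, and three break, O8-H8, C7-C5 and C1-H1. C5-O8 rises to a double bond and C7-O9 drops to a single bond.

What might one expect from these structures? The forecaster reasoned that a carbon-hydrogen bond at C1 would have to break while a skeleton bond was cut and rebuilt. It argued that the groups on C1 and C5 would give little help and that the price would be paid at a single saddle point. The forecaster thought that C7-C5 would stretch first as the formyl fragment began to detach. It expected C1-C7 to close only once the two hydrogen motions were advanced. The forecaster judged that heavy-atom reorganisation would dominate the saddle and that the transition state would be central. The forecaster thought that the hydrogen motions and the closure of C1-C7 would run out of step and that the path would show two stages.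

Now to the calculation. The level is B3LYP-D3(BJ)/def2-SVP in the gas phase and the energies are given in electronic energy, unless something else is named; a barrier is counted from the minimum at the reactant end of the path. Here by bond order is meant the Wiberg bond order in the IAO basis, by charge the IAO charge. The atoms to watch are H8 and H1, and with them C1 and C7. 1% into the stretch of the path in which the bonds change, the electronic energy at B3LYP-D3(BJ)/def2-SVP in the gas phase stands at 24.3 kcal/mol above the minimum at the reactant end of the path; O9-H8 is 1.75 Å long (bond order 0.09), C7-H1 is 1.86 Å long (0.05), C1-C7 is 2.45 Å long (0.05), O8-H8 is 0.98 Å long (0.77), C7-C5 is 1.58 Å long (0.91), C1-H1 is 1.09 Å long (0.89).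

Where does the transition state lie? The transition state lies at 54% of the stretch of the path in which the bonds change. The blind forecast that the transition state would be central holds: judged by how far the bond changes have come at the transition state, 59% on average (under 40% early, over 60% late), the transition state is central; the per cent of the stretch says where it lies on the way, which is another measure.

How high is that saddle? One answer is a barrier in electronic energy above the minimum at the reactant end of the path at ωB97M-V/def2-TZVP//B3LYP-D3(BJ)/def2-SVP in the gas phase that comes to 80.4 kcal/mol. The path itself has a barrier in electronic energy above the minimum at the reactant end of the path at B3LYP-D3(BJ)/def2-SVP in the gas phase that comes to 78.2 kcal/mol. The blind forecast of 75.0 kcal/mol for the barrier in electronic energy above the minimum at the reactant end of the path at B3LYP-D3(BJ)/def2-SVP in the gas phase was 3.2 kcal/mol too low.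

How do O8-H8 and C1-C7 stand at the saddle? At the transition state, C1-C7 is less advanced than O8-H8.

Do the bonds change together or one after the other? Along the path O9-H8 changes before C7-C5. In figures, O9-H8 reaches half of its change at 37% of the stretch of the path in which the bonds change, and C7-C5 reaches half of its change at 57% of that stretch. On the carbon skeleton, the blind forecast that C7-C5 would change before C1-C7 along the path does not hold: along the path C1-C7 and C7-C5 change together. The forecast that the path would run in two stages does not hold: along the path the bonds change in one stage.

Now look again at C7-C5 and C1-H1. 96% into the stretch of the path in which the bonds change, the electronic energy at B3LYP-D3(BJ)/def2-SVP in the gas phase stands at 12.1 kcal/mol above the minimum at the reactant end of the path; O9-H8 is 0.97 Å long (bond order 0.77), C7-H1 is 1.10 Å long (0.93), C1-C7 is 1.63 Å long (0.93), O8-H8 is 1.62 Å long (0.10), C7-C5 is 2.42 Å long (0.04), C1-H1 is 2.11 Å long (0.00). The point at 96% of that stretch is not the path's end: its energy stands 29.8 kcal/mol above the minimum at the product end of the path. The step has a reaction energy of -17.7 kcal/mol in electronic energy between the minima at the two ends of the path at B3LYP-D3(BJ)/def2-SVP in the gas phase.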